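A: How far along its path does the saddle point of this step lie, and how does that compare with other steps of its kind?

B: Let us stand at the reactant end of the path, before any bond has started to change, and read the reaction as drawn: `FC(F)(F)[C:4]1=[C:5](C(F)(F)F)[C@:1]2(C3OCCO3)O[C@H:9]1[CH:6]=[CH:8]2>>FC(F)(F)[C:4]#[C:5]C(F)(F)F.C1COC([c:1]2o[cH:9][cH:6][cH:8]2)O1`.

As drawn, from left to right, this step is a retro-Diels-Alder loss of an alkyne from a 7-oxanorbornadiene to a furan.

Take the reactant atom by atom. It is one bicyclic molecule with two bridgehead carbons, C1 and C9, and three bridges run between them. One bridge is a single oxygen atom. The second is the pair C4 and C5, joined by a double bond. The third is the pair C6 and C8, also joined by a double bond. Walk round the carbon skeleton and you go from C1 to C5, on to C4, to C9, to C6, to C8 and back to C1: a six-membered ring of carbons, spanned by the oxygen, which is bonded to C1 and C9.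

Now look at what sits on these atoms. C4 and C5 each carry a trifluoromethyl group, and each of these two carbons has a bridgehead as its neighbour: C5 is bonded to C1, and C4 is bonded to C9. C1 carries a dioxolane ring, attached through the ring carbon that stands between that ring's two oxygens, and C1 has no hydrogen. C9 carries a hydrogen where C1 carries the dioxolane ring. C6 and C8 carry one hydrogen each.

Next, the bonds. Two bonds break, C1-C5 and C9-C4, and no new bond forms between atoms that were apart. The rest of the change is in bond order. C4-C5 rises to a triple bond, and this pair leaves as the alkyne with a trifluoromethyl group at each end. In the part left behind, C1-C8 and C6-C9 gain double-bond character, and C8-C6 drops to a single bond. That part is the furan, a five-membered ring of the oxygen, C1, C8, C6 and C9, with the dioxolane ring still on C1 and the oxygen still bonded to C1 and C9. One molecule has become two.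

Each breaking bond joins a bridgehead to a carbon bearing a trifluoromethyl group, but the two bridgeheads differ as drawn: C1-C5 starts at the carbon with the dioxolane ring, C9-C4 at the carbon with the hydrogen. How far have C1-C5 and C9-C4 come at the saddle point?

At B3LYP-D3(BJ)/def2-SVP in the gas phase: electronic energies, counted from the minimum at the reactant end of the path; a bond's progress is the share made of its change in Wiberg bond order between the path's two ends.

34.3 kcal/mol up to the saddle point, +15.4 kcal/mol from end to end of the path.

At the saddle point C1-C5 measures 2.25 Å (bond order 0.32) and C9-C4 measures 2.14 Å (bond order 0.37).

The 90 steps of its class, computed alike, have a median of 60% for how far the two breaking bonds have come at the saddle point, and eight of ten lie between 59% and 62%; here it is 63% on the mean: this step lies at the upper edge of that span, within a point of its end.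

These steps split at their median reaction energy, +11.2 kcal/mol: the less uphill half has its saddle points at a median of 60%, the other half at 61%: within a point of each other: in this class the two halves do not part; this step is of the more uphill half.

From class to class: of the 87 classes computed alike, the third whose median reaction energies are the most downhill (-107.9 kcal/mol to -31.5 kcal/mol) has its classes' saddle points at a median of 27%, the middle third 39%, the third at the uphill end (-9.5 kcal/mol to +39.7 kcal/mol) 51%; this step's class, at +11.2 kcal/mol, is of the last third; for related steps textbooks know this direction, the more downhill the earlier the saddle point, as the Hammond postulate.

On a next step of this step's class allow for 2 points to either side of the class's median: eight of ten or more of its steps lie within that.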